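`COC(=O)C[N:2]=[N+:5]=[N-:8].C[C:4](C)=[CH2:7]>>COC(=O)C[N:2]1[N:5]=[N:8][C:4](C)(C)[CH2:7]1` is the methyl member, `COC(=O)C[N:2]=[N+:5]=[N-:8].C[C:4](C=O)=[CH2:7]>>COC(=O)C[N:2]1[N:5]=[N:8][C@@:4](C)(C=O)[CH2:7]1` the formyl member.

The pair shown is made of two reactions of a single class: each time, from left to right as drawn, a 1,3-dipolar cycloaddition of an azide to an alkene.

Same in both: the left-hand side holds one azide, with N2, N5 and N8 in a row and N2 tied through a methylene to the methyl ester, plus one alkene whose double bond runs from C4 to the methylene end C7. The right-hand side holds one molecule, a five-membered ring of N2, N5, N8, C4 and C7. Two bonds are new on the right in both members: N2-C7 forms and N8-C4 forms. No bond is lost outright: N2-N5 drops to a single bond, and C7-C4 drops to a single bond. The positive and negative formal charges of the azide are gone on the right-hand side. Now the one change. In the methyl member C4 bears two methyl groups; in the formyl member one of these is a formyl group. That group sits directly on C4, an atom whose bonds change: on the left-hand side C4 is the alkene carbon, on the right-hand side the ring carbon bonded to N8 and C7. In the product of the formyl member C4 carries four different groups and is drawn with one fixed configuration.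

Neither the kind of energy nor the level changes: each number is an electronic reaction energy at B3LYP-D3(BJ)/def2-SVP; lower means further towards the negative; at 1.0 kcal/mol or less apart, two reaction energies are too close to call; both reaction energies are defined alike: the difference between the separate, relaxed molecules of the two sides, with the left-hand side subtracted; structures are not part of the comparison: reactants and products are the gas-phase ones in both media. In the gas phase the reaction energy of the methyl member is -30.8 kcal/mol and that of the formyl member -26.7 kcal/mol: the methyl member is lower in reaction energy by 4.1 kcal/mol. In a conductor-like polarizable continuum model of toluene the methyl member shows a reaction energy of -31.2 kcal/mol, the formyl member one of -26.4 kcal/mol, so that the methyl member lies 4.8 kcal/mol lower. The difference, the formyl member's reaction energy less the methyl member's, is what a formal exchange would cost or give: the formyl member's reaction forwards together with the methyl member's backwards. As the medium changes, the methyl member's reaction energy shifts by -0.4 kcal/mol, the formyl member's by +0.3 kcal/mol; the difference was +4.1 kcal/mol and becomes +4.8 kcal/mol: a change of 0.7 kcal/mol. For 837 counted pairs from 758 reactions of the class, a reaction energy shifts by 0.5 kcal/mol in the median, a difference by 0.3 kcal/mol (sizes only); eight in ten differences change by 0.7 kcal/mol at most; a lower member can be named in the gas phase in 574 pairs: in the conductor-like model of toluene the same member is lower in 541, the other in none, and the call is too close in 33; the pairs counted for the class include this pair. Given a further pair from this class, the difference in the conductor-like model of toluene can be put equal to the one in the gas phase, a rule that is off by 0.7 kcal/mol or less eight times out of ten; in 541 of the 574 ranked pairs the lower member stays the same; single reaction energies are shifted more, but less than twice as much: 0.5 kcal/mol against 0.3 kcal/mol in the median; what is measured is the change of medium, not the error of the continuum model. In this pair the difference changes by 0.7 kcal/mol, within the rule's 0.7 kcal/mol; in the gas phase as in the conductor-like model of toluene, the lower reaction energy belongs to the methyl member.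

How often such an estimate holds was counted on some computed cases of the class; for further cases it may hold less often.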